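I start with what is drawn: `C1CC1[C:2]([O:7][CH2:4][CH:8]=[CH2:5])=[CH2:1]`. C2 carries a cyclopropyl ring, the terminal methylene C1 through a double bond, and the oxygen O7. O7 is tied to the methylene C4. C4 is joined to C8, and C8 holds a double bond to the terminal methylene C5. The chain of reacting atoms reads C1, C2, O7, C4, C8, C5.

Now the product, `C1CC1[C:2](=[O:7])[CH2:1][CH2:5][CH:8]=[CH2:4]`. I go bond by bond. C1-C5 forms. O7-C4 breaks. C2-O7 rises to a double bond, which gives the ketone next to the cyclopropyl ring. C4-C8 rises to a double bond. C1-C2 drops to a single bond. C8-C5 drops to a single bond. The cyclopropyl ring stands on C2 on both sides of the arrow and none of its bonds change. That is one bond made, one bond lost, and four bonds that change their order.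

At the saddle point the reacting atoms form a ring of six atoms, and its shape is a boat. I note that and move on.

How high is the barrier? What does the step release? I need a convention for the energies: what follows is electronic energy at B3LYP-D3(BJ)/def2-SVP in the gas phase wherever nothing else is named, with each barrier counted from the reactant at its lowest located minimum. At the geometry's own level I find a barrier in electronic energy above the reactant at its lowest located minimum at B3LYP-D3(BJ)/def2-SVP in the gas phase that comes to 28.3 kcal/mol. For the two sides of the arrow there is a reaction energy in electronic energy between the separate, relaxed molecules of the two sides at B3LYP-D3(BJ)/def2-SVP in the gas phase that comes to -22.3 kcal/mol.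

What do the other levels give for this same step? I take them one by one.

The second level in my list yields a barrier in electronic energy above the reactant at its lowest located minimum at B3LYP/6-31G(d)//B3LYP-D3(BJ)/def2-SVP in the gas phase that comes to 29.6 kcal/mol. As for the shift, set against B3LYP-D3(BJ)/def2-SVP, B3LYP/6-31G(d)//B3LYP-D3(BJ)/def2-SVP raises the barrier, counted from the reactant at its lowest located minimum, by 1.3 kcal/mol, both in electronic energy in the gas phase. Its energy balance is a reaction energy in electronic energy between the separate, relaxed molecules of the two sides at B3LYP/6-31G(d)//B3LYP-D3(BJ)/def2-SVP in the gas phase that comes to -23.9 kcal/mol.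

Next in line comes a barrier in electronic energy above the reactant at its lowest located minimum at M06-2X/6-31G(d)//B3LYP-D3(BJ)/def2-SVP in the gas phase that comes to 34.8 kcal/mol. Here set against B3LYP-D3(BJ)/def2-SVP, M06-2X/6-31G(d)//B3LYP-D3(BJ)/def2-SVP raises the barrier, counted from the reactant at its lowest located minimum, by 6.4 kcal/mol, both in electronic energy in the gas phase. Beside it stands a reaction energy in electronic energy between the separate, relaxed molecules of the two sides at M06-2X/6-31G(d)//B3LYP-D3(BJ)/def2-SVP in the gas phase that comes to -22.0 kcal/mol.

One level is left, and the computed value is a barrier in electronic energy above the reactant at its lowest located minimum at ωB97X-D/def2-TZVP//B3LYP-D3(BJ)/def2-SVP in the gas phase that comes to 33.5 kcal/mol. With it goes a reaction energy in electronic energy between the separate, relaxed molecules of the two sides at ωB97X-D/def2-TZVP//B3LYP-D3(BJ)/def2-SVP in the gas phase that comes to -24.3 kcal/mol. For the shift, set against B3LYP-D3(BJ)/def2-SVP, ωB97X-D/def2-TZVP//B3LYP-D3(BJ)/def2-SVP raises the barrier, counted from the reactant at its lowest located minimum, by 5.1 kcal/mol, both in electronic energy in the gas phase.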